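Which ring of atoms holds the bonds that change in `[H]/N=[CH:7]\[N:5](C)[C:8](=O)[CH:4]=C>>C[N:5]=[C:8]=O.[H]/N=[CH:7]\[CH:4]=C`? At the saddle point the reacting atoms C4, C8, N5 and C7 form a ring of four atoms. The steps of one class all share one pattern of changing bonds between the same elements; in this step a carbon-carbon bond forms, a carbon-carbon bond breaks, a carbon-nitrogen bond breaks and a carbon-nitrogen single bond becomes a double bond; the members are steps that start from one molecule, taken from two public data sets and computed anew. Of a structure only the changing bonds, and which of them have an atom in common, decide on membership; 10 non-hydrogen atoms is the largest member's size.

What is the starting molecule? It is one open chain with N5 at its centre. N5 bears a methyl group, C7 and C8. C7 carries one hydrogen and a double bond to a nitrogen that bears a hydrogen of its own. C8 is the carbonyl carbon of an acryloyl group: it carries the oxygen and C4, and C4 carries one hydrogen and a double bond to a terminal methylene group.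

Which bonds change between these atoms? Two bonds break, C8-C4 and N5-C7. C7-C4 forms, a new bond that joins the carbon of the nitrogen double bond to the carbon of the methylene double bond. N5-C8 rises to a double bond.

What comes apart? Two molecules, `C[N:5]=[C:8]=O` and `[H]/N=[CH:7]\[CH:4]=C`. One is methyl isocyanate, in which C8 bears N5 and the oxygen, and N5 bears C8 and the methyl group. In the other, C7 bears its hydrogen, its nitrogen and C4, in a chain of four non-hydrogen atoms with two double bonds.

One level throughout, B3LYP-D3(BJ)/def2-SVP, geometries and harmonic frequencies included; 298.15 K, an ideal gas at 1 atm; in this class one molecule passes through the saddle point; each barrier is taken from the minimum at the reactant end of the path. To the electronic barrier are added the changes in zero-point energy and thermal enthalpy and the entropy term, which is minus the temperature times the change in entropy.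

For this step the calculation gives 79.4 kcal/mol in electronic energy and 75.9 kcal/mol in free energy: its correction is -3.5 kcal/mol. 151 of this class's steps give a median correction of -3.0 kcal/mol; their middle four fifths span -4.1 kcal/mol to -1.5 kcal/mol; the step told here lies inside that range.

To estimate a further step of this class, take 3.0 kcal/mol off its electronic barrier and expect to be within 1.5 kcal/mol, as for at least four in five counted steps. What the median correction gives here, 76.4 kcal/mol, misses the computed 75.9 kcal/mol by 0.5 kcal/mol: inside the margin.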